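The structures of `CC(C)/[CH:7]=[S+:5]/[O-:6].C/[CH:2]=[CH:9]\c1ccoc1>>CC(C)[C@H:7]1[S:5][O:6][C@@H:9](c2ccoc2)[C@H:2]1C` place an isopropyl group on C7, the carbon of the sulfine, with S5 bound to C7 and O6 bound to S5, so that C7, S5 and O6 make a chain of three atoms. On the alkene side, C2 carries a methyl group, C9 carries a furan ring, and a carbon-carbon double bond joins the two. The atoms of the furan ring carry no labels, and the ring stands next to the reacting atoms through its bond to C9. In the drawing, S5 bears a positive formal charge and O6 a negative one, and the product is drawn with neither. Two bonds form: C7-C2 and O6-C9. C2-C9 drops to a single bond, and C7-S5 drops to a single bond as well. As drawn, from left to right, this step is a 1,3-dipolar cycloaddition of a sulfine (a thiocarbonyl oxide) to an alkene. The product holds a ring of five atoms, C7, S5, O6, C9 and C2, with the isopropyl group on C7, the methyl group on C2 and the furan ring on C9.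

In the calculation, the reacting atoms at the saddle point form a ring of five atoms, and its shape is endo, with methyl as the reference group. How high is the barrier to this step, what energy lies between the two sides, and how far do these numbers differ from one level to the next? The saddle point and the minima on both sides were optimised at B3LYP-D3(BJ)/def2-SVP, and every other level discussed here is a single point on those geometries. What follows is electronic energy at B3LYP-D3(BJ)/def2-SVP in the gas phase wherever nothing else is named, with each barrier counted from the separated molecules. The calculation arrives at a barrier of 7.9 kcal/mol in electronic energy above the separated molecules at B3LYP-D3(BJ)/def2-SVP in the gas phase. The step as a whole carries a reaction energy of -41.4 kcal/mol in electronic energy between the separate, relaxed molecules of the two sides at B3LYP-D3(BJ)/def2-SVP in the gas phase.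

The next level retains the functional and exchanges the basis set. What becomes of the two numbers then? Single points yield a barrier of 16.2 kcal/mol in electronic energy above the separated molecules at B3LYP-D3(BJ)/def2-TZVP//B3LYP-D3(BJ)/def2-SVP in the gas phase. For the step as a whole they yield a reaction energy of -23.4 kcal/mol in electronic energy between the separate, relaxed molecules of the two sides at B3LYP-D3(BJ)/def2-TZVP//B3LYP-D3(BJ)/def2-SVP in the gas phase. Set against B3LYP-D3(BJ)/def2-SVP, B3LYP-D3(BJ)/def2-TZVP//B3LYP-D3(BJ)/def2-SVP raises the barrier, counted from the separated molecules, by 8.3 kcal/mol, both in electronic energy in the gas phase.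

The remaining level retains that basis set and exchanges the functional. What stands for the same step there? The single points come to a barrier of 15.6 kcal/mol in electronic energy above the separated molecules at PBE0-D3(BJ)/def2-TZVP//B3LYP-D3(BJ)/def2-SVP in the gas phase. Between the two sides they place a reaction energy of -32.3 kcal/mol in electronic energy between the separate, relaxed molecules of the two sides at PBE0-D3(BJ)/def2-TZVP//B3LYP-D3(BJ)/def2-SVP in the gas phase. Set against B3LYP-D3(BJ)/def2-SVP, PBE0-D3(BJ)/def2-TZVP//B3LYP-D3(BJ)/def2-SVP raises the barrier, counted from the separated molecules, by 7.7 kcal/mol, both in electronic energy in the gas phase.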